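The structures in `C[C:2](=[CH2:4])[C:5](F)=[CH2:9].FC(F)[CH:6]=[O:7]>>C[C:2]1=[C:5](F)[CH2:9][C@@H:6](C(F)F)[O:7][CH2:4]1` put a methyl group on C2, a fluorine atom on C5 and a difluoromethyl group on the carbonyl carbon C6, while the methylene ends C4 and C9 bear hydrogens alone. O7 is bonded to C6 and to nothing else. The step drawn here, read from left to right, is a hetero-Diels-Alder reaction of a diene with a heterodienophile. Read from the drawing, C9-C6 and C4-O7 are the new bonds. C2-C4 and C9-C5 each drop to a single bond, C5-C2 rises to a double bond, and C6-O7 drops to a single bond. The product is a six-membered ring containing O7, with the methyl group still on C2, the fluorine atom still on C5 and the difluoromethyl group still on C6.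

The saddle point and the minima on both sides were optimised at B3LYP-D3(BJ)/def2-SVP, and the remaining levels discussed here are single points on those structures. At that saddle point the reacting atoms form a ring of six atoms, and the transition state is exo. Two questions stay open for this one case. How high is the barrier of the step, and how far does that number differ from level to level? What does each level give for the reaction energy?

Unless something else is named, an energy here is an electronic energy at B3LYP-D3(BJ)/def2-SVP in the gas phase and a barrier is counted from the separated molecules. For the climb to the saddle point the calculation gives an 11.9 kcal/mol barrier above the separated molecules, in electronic energy at B3LYP-D3(BJ)/def2-SVP in the gas phase. The step as a whole comes to a reaction energy of -34.8 kcal/mol between the separate, relaxed molecules of the two sides, in electronic energy at B3LYP-D3(BJ)/def2-SVP in the gas phase.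

The single points begin with the dispersion term taken away and the basis set untouched. That level has an 18.3 kcal/mol barrier above the separated molecules, in electronic energy at B3LYP/def2-SVP//B3LYP-D3(BJ)/def2-SVP in the gas phase. Its figure for the whole step is a reaction energy of -29.7 kcal/mol between the separate, relaxed molecules of the two sides, in electronic energy at B3LYP/def2-SVP//B3LYP-D3(BJ)/def2-SVP in the gas phase. At B3LYP-D3(BJ)/def2-SVP, in electronic energy, the D3(BJ) dispersion term lowers the barrier, counted from the separated molecules, by 6.4 kcal/mol.

Next the basis set changes while the rest of the level stays. This single point yields a 17.3 kcal/mol barrier above the separated molecules, in electronic energy at B3LYP/6-31G(d)//B3LYP-D3(BJ)/def2-SVP in the gas phase. Over the whole step it returns a reaction energy of -29.4 kcal/mol between the separate, relaxed molecules of the two sides, in electronic energy at B3LYP/6-31G(d)//B3LYP-D3(BJ)/def2-SVP in the gas phase. Going from B3LYP-D3(BJ)/def2-SVP to B3LYP/6-31G(d)//B3LYP-D3(BJ)/def2-SVP, in electronic energy in the gas phase, raises the barrier, counted from the separated molecules, by 5.4 kcal/mol.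

Two further levels remain, and they share a basis set that differs from both used so far. The first of them returns an 18.8 kcal/mol barrier above the separated molecules, in electronic energy at M06-2X/def2-TZVP//B3LYP-D3(BJ)/def2-SVP in the gas phase. For the whole step it has a reaction energy of -35.1 kcal/mol between the separate, relaxed molecules of the two sides, in electronic energy at M06-2X/def2-TZVP//B3LYP-D3(BJ)/def2-SVP in the gas phase. Going from B3LYP-D3(BJ)/def2-SVP to M06-2X/def2-TZVP//B3LYP-D3(BJ)/def2-SVP, in electronic energy in the gas phase, raises the barrier, counted from the separated molecules, by 6.9 kcal/mol.

The last of them, with a dispersion term back in place, has a 13.8 kcal/mol barrier above the separated molecules, in electronic energy at PBE0-D3(BJ)/def2-TZVP//B3LYP-D3(BJ)/def2-SVP in the gas phase. For the whole step it comes to a reaction energy of -37.7 kcal/mol between the separate, relaxed molecules of the two sides, in electronic energy at PBE0-D3(BJ)/def2-TZVP//B3LYP-D3(BJ)/def2-SVP in the gas phase. Going from B3LYP-D3(BJ)/def2-SVP to PBE0-D3(BJ)/def2-TZVP//B3LYP-D3(BJ)/def2-SVP, in electronic energy in the gas phase, raises the barrier, counted from the separated molecules, by 1.9 kcal/mol.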